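How high is the barrier of this step, and how far does the number differ from one level of theory to another?

Good question; let us take it slowly, starting with the drawing itself. Here is the reaction: `c1ccc([C:5]#[N+:2][S-:4])cc1.C/[CH:6]=[CH:7]\OC(F)(F)F>>C[C@H:6]1[S:4][N:2]=[C:5](c2ccccc2)[C@H:7]1OC(F)(F)F`. On the left, C5 carries the phenyl group and is triple-bonded to N2, and N2 in turn is bonded to S4. N2 bears a positive formal charge and S4 a negative one. In the other molecule, C6 carries a methyl group and C7 carries the trifluoromethoxy group, and a double bond joins these two carbons.

As drawn, from left to right, this step is a 1,3-dipolar cycloaddition of a nitrile sulfide to an alkene.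

Two bonds form. C5-C7 joins the carbon bearing the phenyl group to the carbon bearing the trifluoromethoxy group, and S4-C6 joins the sulfur to the carbon bearing the methyl group. C7-C6 drops to a single bond, while C5-N2, drawn triple on the left, stands double on the right. The product holds a five-membered ring.

Now for the energies. The saddle point of this step and the minima on both sides were optimised at B3LYP-D3(BJ)/def2-SVP, and every other level we meet is a single point on those structures. Two questions are open. How high does the saddle point lie at the level of its own geometry? And what do the single points give on the same structures?

The level is B3LYP-D3(BJ)/def2-SVP in the gas phase, the energies are given in electronic energy and a barrier is counted from the separated molecules, unless something else is named. For this step the calculation gives a 7.9 kcal/mol barrier in electronic energy above the separated molecules at B3LYP-D3(BJ)/def2-SVP in the gas phase. The whole change from the two reactants to the ring comes out as a reaction energy of -41.3 kcal/mol in electronic energy between the separate, relaxed molecules of the two sides at B3LYP-D3(BJ)/def2-SVP in the gas phase.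

Keep those structures fixed and turn to M06-2X/6-311+G(d,p). The single points on those geometries yield a 12.4 kcal/mol barrier in electronic energy above the separated molecules at M06-2X/6-311+G(d,p)//B3LYP-D3(BJ)/def2-SVP in the gas phase. For the whole change, the same geometries yield a reaction energy of -44.5 kcal/mol in electronic energy between the separate, relaxed molecules of the two sides at M06-2X/6-311+G(d,p)//B3LYP-D3(BJ)/def2-SVP in the gas phase. Set against the starting level, with B3LYP-D3(BJ)/def2-SVP as the reference, M06-2X/6-311+G(d,p)//B3LYP-D3(BJ)/def2-SVP gives a barrier, counted from the separated molecules, that is 4.5 kcal/mol higher, in electronic energy in the gas phase.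

Then take PBE0-D3(BJ)/def2-TZVP, again on those structures. Here the saddle point stands at a 10.6 kcal/mol barrier in electronic energy above the separated molecules at PBE0-D3(BJ)/def2-TZVP//B3LYP-D3(BJ)/def2-SVP in the gas phase. The ring and the reactants are separated by a reaction energy of -46.6 kcal/mol in electronic energy between the separate, relaxed molecules of the two sides at PBE0-D3(BJ)/def2-TZVP//B3LYP-D3(BJ)/def2-SVP in the gas phase. Finally, the shift for this level: with B3LYP-D3(BJ)/def2-SVP as the reference, PBE0-D3(BJ)/def2-TZVP//B3LYP-D3(BJ)/def2-SVP gives a barrier, counted from the separated molecules, that is 2.7 kcal/mol higher, in electronic energy in the gas phase.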